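`[CH3:5][OH:7].c1cc(C[CH:6]=[O:8])ccn1`

H5-C6 and H7-O8 have to be made, and H5-C5 and O7-H7 have to be broken, in `[CH3:5][OH:7].c1cc(C[CH:6]=[O:8])ccn1>>[CH2:5]=[O:7].c1cc(C[CH2:6][OH:8])ccn1`. The step drawn here, read from left to right, is an uncatalysed transfer of two hydrogens from an alcohol to a carbonyl group. The alcohol `[CH3:5][OH:7]` is methanol: C5 bears H5 and two further hydrogens and is singly bonded to O7, and O7 bears H7. The carbonyl partner `c1cc(C[CH:6]=[O:8])ccn1` is an aldehyde: C6 bears one hydrogen, is double-bonded to O8, and is joined to a methylene carbon. That methylene carbon stands on a six-membered pyridine ring, on the ring carbon para to the ring nitrogen. H5 passes from carbon to carbon, C5 to C6, and H7 passes from oxygen to oxygen, O7 to O8. C5-O7 rises to a double bond, and C6-O8 drops to a single bond. New in the products are formaldehyde, `[CH2:5]=[O:7]`, in which C5 bears two hydrogens, and the primary alcohol `[OH:8][CH2:6]Cc1ccncc1`, in which C6 bears two hydrogens and O8 bears a hydrogen. B3LYP-D3(BJ)/def2-SVP, gas phase, for energies, geometries and harmonic frequencies alike; in this class two molecules meet at the saddle point, and both barriers count from the separated molecules. To the electronic barrier is added the change in zero-point energy, the energy that a molecule's vibrations keep even at absolute zero. This step's barrier goes from 20.9 kcal/mol in electronic energy to 18.7 kcal/mol with zero-point energy: by -2.2 kcal/mol. Counted over 131 of the class's steps, the correction has a median of -2.4 kcal/mol; the middle four fifths reach from -2.9 kcal/mol to -2.0 kcal/mol; the step told here lies inside that range. With only the electronic barrier of a further step in hand: take off 2.4 kcal/mol, keep 0.5 kcal/mol as margin; at least four of five counted steps lay inside. Applied here the rule yields 18.5 kcal/mol, the calculation 18.7 kcal/mol; that leaves 0.2 kcal/mol, which is inside the margin. This step's electronic barrier is better taken from ωB97M-V/def2-TZVP, which on the same geometries gives 29.6 kcal/mol.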